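`[CH:4]#[N+:1][CH2-:5].Brc1ccc([C:9]#[CH:3])cc1>>Brc1ccc([C:9]2=[CH:3][CH:4]=[N:1][CH2:5]2)cc1`

`[CH:4]#[N+:1][CH2-:5].COC(OC)[C:9]#[CH:3]>>COC(OC)[C:9]1=[CH:3][CH:4]=[N:1][CH2:5]1`

Taken from left to right as drawn, the one reaction is a 1,3-dipolar cycloaddition of a nitrile ylide to an alkyne and so is the other.

Same in both: the left-hand side holds the nitrile ylide, a chain of C4, N1 and C5, with one hydrogen on C4, a methylene end at C5, and formal charges of plus on N1 and minus on C5. Beside it stands a terminal alkyne, with one hydrogen on C3 and the varied group on C9. The right-hand side is one molecule, a five-membered ring of C9, C3, C4, N1 and C5, with no formal charges. The new bonds are C4-C3 and C5-C9, so two bonds form and the ring closes. No pair of atoms bonded on the left-hand side is apart on the right-hand side, so nothing breaks outright. C3-C9, a triple bond in the alkyne, is a double bond in the ring, and the carbon-nitrogen triple bond of the ylide is a double bond in the ring too. The one changed group is the substituent on C9. In the 4-bromophenyl member it is a benzene ring bonded through one ring carbon, with bromine on the ring carbon opposite. In the dimethoxymethyl member it is a single carbon bearing one hydrogen and two methoxy groups. On each side of each member that group stands directly on C9, an atom whose bonds change; the bromine and the methoxy oxygens lie further off.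

The four reaction energies are electronic energies, computed for the gas phase; which member has the lower, that is the more negative, reaction energy is said only for differences above 1.0 kcal/mol; either member's reaction energy is a difference between the separate, relaxed molecules of the two sides: right-hand side less left-hand side; the same structures, those optimised at B3LYP-D3(BJ)/def2-SVP, are used at both levels.

The 4-bromophenyl member's reaction energy at B3LYP-D3(BJ)/def2-SVP amounts to -93.6 kcal/mol, the dimethoxymethyl member's to -96.6 kcal/mol: a difference of 3.0 kcal/mol, and the dimethoxymethyl member lies lower.

The reaction energies at B3LYP-D3(BJ)/def2-TZVP are -88.1 kcal/mol (the 4-bromophenyl member) and -90.3 kcal/mol (the dimethoxymethyl member), so that the dimethoxymethyl member lies 2.2 kcal/mol lower.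

Subtracting the 4-bromophenyl member's reaction energy from the dimethoxymethyl member's gives the energy of a formal exchange: the dimethoxymethyl member's reaction forwards, the 4-bromophenyl member's backwards.

The step from B3LYP-D3(BJ)/def2-SVP to B3LYP-D3(BJ)/def2-TZVP changes the reaction energy of the 4-bromophenyl member by +5.5 kcal/mol and that of the dimethoxymethyl member by +6.3 kcal/mol; that takes the difference from -3.0 kcal/mol to -2.2 kcal/mol: a change of 0.8 kcal/mol.

In this class, where 175 pairs of 187 reactions are counted, signs aside, the median is 5.7 kcal/mol for a reaction energy's shift and 0.3 kcal/mol for a difference's change, and 0.6 kcal/mol bounds the change in eight pairs out of ten; ranking is possible at B3LYP-D3(BJ)/def2-SVP for 99 pairs: at B3LYP-D3(BJ)/def2-TZVP the ranking comes out the same in 85, opposite in none, too close to call in 14; that count includes this pair.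

If the pair is a new one of this class, no correction is applied: the difference at B3LYP-D3(BJ)/def2-SVP is taken over at B3LYP-D3(BJ)/def2-TZVP, and eight times out of ten that misses by 0.6 kcal/mol or less; in 85 of the 99 ranked pairs the lower member stays the same; the 0.3 kcal/mol of a difference compares with 5.7 kcal/mol for a reaction energy on its own: at least double; the accuracy of either level is not what these counts test.

In this pair the difference changes by 0.8 kcal/mol, outside the rule's 0.6 kcal/mol; and the dimethoxymethyl member keeps the lower reaction energy from B3LYP-D3(BJ)/def2-SVP to B3LYP-D3(BJ)/def2-TZVP.

How often such an estimate holds was counted on some computed cases of the class; for further cases it may hold less often.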